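Question: for the ring closure `COC(=O)[C:6](C#N)=[N+:2]=[N-:5].CS[C:8]#[CH:4]>>COC(=O)[C@@:6]1(C#N)[N:2]=[N:5][CH:4]=[C:8]1SC`, what would a reader of the bare structures forecast for the barrier, for the two new bond lengths and for the position of the transition state, and what does the calculation give for each?

The forecaster could see the two drawn reactants, the drawn product, the bonds that change, the method and the medium. No energy, no distance, no charge and no orbital energy was in view. To fix the names, partner A is `COC(=O)[C:6](C#N)=[N+:2]=[N-:5]`, which bears N2, N5 and C6, and partner B is `[CH:4]#[C:8]SC`, which bears C4 and C8. The drawing tells the rest of the starting point. C6 carries a methyl ester group and a cyano group and is joined to N2, and N2 is joined to the end nitrogen N5. In the other molecule C8 carries the methylthio group and C4 carries a hydrogen atom. Two bonds form: C6-C8 forms and N5-C4 forms. The product holds a ring of five atoms, in which C6 has four substituents other than hydrogen.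

The forecaster reasoned that the ester and the cyano group on C6 would leave the diazo compound short of electrons, so that its empty frontier orbital should matter above all. It reasoned that the methylthio group would push electron density into the triple bond and that this density should gather at C4. The strongest contact was therefore expected between C4 and N5, and that distance was expected to be the shorter of the two at the saddle point. The forecaster thought that the link between C6 and C8 would stay longer, since both carbons should be stabilised by their own substituents. For the energy, the forecaster argued that the pairing of the two molecules would be favourable, so that the climb should come out below that of a pair lacking such groups. The forecaster judged that the closure would release much energy, because two pi bonds should become two sigma bonds. From that release the forecaster inferred that the saddle point would lie near the reactants on the path.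

Now to the computed saddle point, where the reacting atoms form a ring of five atoms, with the ester carbonyl group s-cis to the reacting C6-N2 double bond, and where the path has a single stage. The carbon-carbon contact comes up here: the optimised structure has a C6-C8 distance of 2.35 Å at the transition state, against a C6-C8 distance of 1.51 Å at the product end of the path. The blind forecast of 2.48 Å for C6-C8 at the transition state is 0.13 Å longer than the calculated value and counts as a hit. The contact between nitrogen and carbon is the other one to ask about, and the calculation finds an N5-C4 distance of 2.08 Å, with an N5-C4 distance of 1.41 Å at the product end of the path. For this distance, the blind forecast of 2.20 Å for N5-C4 at the transition state is 0.12 Å longer than the calculated value and counts as a hit.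

How far has the bonding come at that point? A word on the measures: the charges are IAO charges and the bond orders are of Wiberg's kind, in the IAO basis, at B3LYP-D3(BJ)/def2-SVP. The bond orders of the new contacts are compared in one line: the bond order of N5-C4 at the transition state, 0.36, is larger than that of C6-C8, 0.25. Set against the product, C6-C8 has covered 26% of the way to its product bond order at the transition state, and N5-C4 has covered 32% of the way to its product bond order. Over both, the two forming bonds have made 29% of their change in bond order on average, and the analysis adds a synchronicity of 0.90 at the transition state. The other three bonds of the ring show a bond order of 1.19 for C6-N2 at the transition state, a bond order of 2.40 for C8-C4 and a bond order of 2.30 for N2-N5. On where the saddle point stands along the path, the blind forecast that the transition state would be early holds: the transition state is early.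

The frontier orbitals belong to the separate molecules, and there the gap from the HOMO of partner A to the LUMO of partner B at B3LYP-D3(BJ)/def2-SVP, 7.3 eV, is larger than the gap from the HOMO of partner B to the LUMO of partner A at B3LYP-D3(BJ)/def2-SVP, 3.3 eV. At the saddle point the population analysis leaves a net charge of 0.01 e on partner A at the transition state and a net charge of -0.01 e on partner B at the transition state.

What remains is the energy, and its convention comes before the values: the level is ωB97X-D/def2-TZVP//B3LYP-D3(BJ)/def2-SVP in the gas phase and the energies are given in electronic energy, unless something else is named; a barrier is counted from the separated molecules. The closure as a whole comes with a -41.0 kcal/mol reaction energy in electronic energy between the separate, relaxed molecules of the two sides at ωB97X-D/def2-TZVP//B3LYP-D3(BJ)/def2-SVP in the gas phase. The climb to the saddle point is a barrier of 23.7 kcal/mol in electronic energy above the separated molecules at ωB97X-D/def2-TZVP//B3LYP-D3(BJ)/def2-SVP in the gas phase. Concerning that height, the blind forecast of 13.0 kcal/mol for the barrier in electronic energy above the separated molecules at ωB97X-D/def2-TZVP//B3LYP-D3(BJ)/def2-SVP in the gas phase lies 10.7 kcal/mol under the calculated value.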